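`O=[C:3]1[CH2:6][C:9](C(F)(F)F)=[C:5](c2ccccc2)[CH2:7][O:1]1`

Both molecules are six-membered lactones with a phenyl group on C5, and they differ in one group on C9: a trifluoromethyl group in `O=[C:3]1[CH2:6][C:9](C(F)(F)F)=[C:5](c2ccccc2)[CH2:7][O:1]1` and a formyl group in `O=C[C:9]1=[C:5](c2ccccc2)[CH2:7][O:1][C:3](=O)[CH2:6]1`. In the ring, C9 is doubly bonded to C5 and singly bonded to C6, and C6 is bonded to the carbonyl carbon C3. C5 also carries C7, which is bonded to the ring oxygen O1. Carbon dioxide leaves as C6-C3 and C7-O1 break. C6-C9 and C5-C7 each rise to a double bond, O1-C3 rises to a double bond, and C9-C5 drops to a single bond. The varied group thus sits on an atom whose bonds change, directly beside C5 and C6.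

The forecaster reasoned that a formyl group would conjugate with the emerging diene. It expected this group to accept electron density from the developing C6-C9 bond and to stabilise the transition state relative to the reactant. A product stabilised in the same way should lower the barrier further. The forecaster reasoned that a trifluoromethyl group could not conjugate and would do little to help the process. It expected the trifluoromethyl member to have the higher barrier and the formyl member the lower one, with a gap arising from conjugation at the transition state.

In what follows, energies are given in electronic energy at ωB97M-V/def2-TZVP//B3LYP-D3(BJ)/def2-SVP in the gas phase, unless something else is named, and a barrier is counted from the reactant at its lowest located minimum. The blind forecast that the formyl member would have the lower barrier does not hold: the barrier in electronic energy above the reactant at its lowest located minimum at ωB97M-V/def2-TZVP//B3LYP-D3(BJ)/def2-SVP in the gas phase for the trifluoromethyl member, 49.7 kcal/mol, is lower than that for the formyl member, 51.8 kcal/mol. On the size of the separation, the blind forecast of 2.5 kcal/mol for the gap by which the formyl member would lie below the other, both barriers taken in electronic energy above the reactant at its lowest located minimum at ωB97M-V/def2-TZVP//B3LYP-D3(BJ)/def2-SVP in the gas phase, came out 4.6 kcal/mol too large. Between the two members, the barrier in electronic energy above the reactant at its lowest located minimum at ωB97M-V/def2-TZVP//B3LYP-D3(BJ)/def2-SVP in the gas phase of the formyl member lies 2.1 kcal/mol above that of the trifluoromethyl member.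

For the bonds at the transition state, the charges are IAO charges and the bond orders are of Wiberg's kind, in the IAO basis, at B3LYP-D3(BJ)/def2-SVP. The bond to ask about next is C6-C3, which starts at the carbon beside C9. The two members are about the same in the C6-C3 distance, the charge on C6, the charge on C7, the charge on O1 and the charge on C3, all at the transition state. The trifluoromethyl member has lengths of 1.81 Å for C6-C3 and 2.14 Å for C7-O1 at the transition state of the trifluoromethyl member, and the formyl member has lengths of 1.79 Å for C6-C3 and 2.19 Å for C7-O1 at the transition state of the formyl member. The other breaking bond starts at C7, the carbon attached to C5 on the opposite side of the ring double bond. For this bond, C7-O1 at the transition state of the trifluoromethyl member, 2.14 Å, is shorter than that bond at the transition state of the formyl member, 2.19 Å. Within each member the two breaking bonds can then be set against each other: C7-O1 is further along than C6-C3 at the transition state of the trifluoromethyl member, and C7-O1 is further along than C6-C3 at the transition state of the formyl member. As for the position along the path, the transition state is central in both members.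

The step ends in carbon dioxide and a diene, `C=C(C(=C)C(F)(F)F)c1ccccc1` in the one case and `C=C(C=O)C(=C)c1ccccc1` in the other. For these two ends, the reaction energy in electronic energy between the separate, relaxed molecules of the two sides at ωB97M-V/def2-TZVP//B3LYP-D3(BJ)/def2-SVP in the gas phase for the trifluoromethyl member, 1.4 kcal/mol, is lower than that for the formyl member, 4.6 kcal/mol. The last comparison returns to the barriers: the barrier in electronic energy above the reactant at its lowest located minimum at B3LYP-D3(BJ)/def2-SVP in the gas phase for the trifluoromethyl member, 44.1 kcal/mol, is lower than that for the formyl member, 46.0 kcal/mol.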